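`CC[C:5]#[C:8][CH2:2][O:1][S:7]Cc1ccccc1`

An ethyl group sits on C5 and a benzyl group on S7 in the drawn reaction `CC[C:5]#[C:8][CH2:2][O:1][S:7]Cc1ccccc1>>CC[C:5](=[C:8]=[CH2:2])[S@:7](Cc1ccccc1)=[O:1]`. The step drawn here, read from left to right, is a [2,3]-sigmatropic rearrangement of a propargylic sulfenate to an allenyl sulfoxide. The reactant is an open chain. C5-C8 is the triple bond, C8 is attached to the methylene carbon C2, C2 is bonded to O1, and O1 is bonded to S7, which has just two neighbours, O1 and the benzyl carbon. C5 and S7 share no bond in the reactant, and these are the two atoms that must join. C5-S7 forms and C2-O1 breaks. At the saddle point the reacting atoms C5, C8, C2, O1 and S7 form a ring of five atoms. In the product, C8-C2 rises to a double bond and sits beside C5-C8, now drawn double, which makes C5, C8 and C2 an allene ending in a methylene group. C5 bears the ethyl group and S7, while S7 bears the benzyl group and a double bond to O1 and is drawn as a stereocentre. The geometries come from B3LYP-D3(BJ)/def2-SVP; the barriers, electronic energies in the gas phase, count from the reactant at its lowest located minimum. 26.0 kcal/mol at B3LYP/def2-SVP, 21.1 kcal/mol at B3LYP-D3(BJ)/def2-SVP: this step's barrier moves by -4.9 kcal/mol between the two. The class's own record, 72 steps computed alike: a median move of -2.5 kcal/mol, eight of ten from -4.0 kcal/mol to -1.1 kcal/mol: this step lies under the lower end of that span. The barrier at B3LYP-D3(BJ)/def2-SVP of a next step computed alike is estimated by its barrier at B3LYP/def2-SVP with the class's median added, give or take 1.5 kcal/mol: the sum lay that near in eight of ten or more of the steps counted. 4.9 kcal/mol is this step's miss with nothing added, 2.4 kcal/mol its miss with the median added (26.0 kcal/mol gives 23.5 kcal/mol, against 21.1 kcal/mol at B3LYP-D3(BJ)/def2-SVP); the second is outside the allowance. This step is itself among the 72 steps counted.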